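`[CH2:5]=[S+:2][O-:3].C/[CH:4]=[CH:8]\c1cccnc1`

What does changing one group on C8 do to this ring closure, and which bond shows it?

I begin with the drawings. The 3-pyridyl reaction is `[CH2:5]=[S+:2][O-:3].C/[CH:4]=[CH:8]\c1cccnc1>>C[C@H:4]1[O:3][S:2][CH2:5][C@H:8]1c1cccnc1`. The hydroxymethyl reaction is `[CH2:5]=[S+:2][O-:3].C/[CH:4]=[CH:8]\CO>>C[C@H:4]1[O:3][S:2][CH2:5][C@H:8]1CO`. I read the dipole `[CH2:5]=[S+:2][O-:3]` along its chain: C5 is double-bonded to S2, and S2 carries O3. The alkene has C4 and C8 as its two carbons. C4 carries a methyl group in both reactions. C8 carries the group that varies. Two bonds form, C5-C8 and O3-C4, and a ring of five atoms closes. S2 stays between C5 and O3 in the product, `C[C@H]1OSC[C@H]1c1cccnc1`.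

So the change sits directly on an atom that gains a bond. The dipole and the methyl group are the same in both reactions.

I have three questions. Does the barrier move? Does C5-C8, at the changed atom, respond? Does O3-C4, at the other alkene carbon, respond too?

The barrier comes next. I fix the convention here: unless something else is named, an energy here is an electronic energy at ωB97M-V/def2-TZVP on geometries from B3LYP-D3(BJ)/def2-SVP in the gas phase and a barrier is counted from the separated molecules. Each member's transition state is the exo one; the endo paths are not compared here. In the calculation, going from the hydroxymethyl member to the 3-pyridyl member raises the barrier in electronic energy above the separated molecules at ωB97M-V/def2-TZVP//B3LYP-D3(BJ)/def2-SVP in the gas phase by 2.2 kcal/mol, from 18.1 kcal/mol to 20.3 kcal/mol.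

I hold on to that gap and turn to the transition states. Bond orders are Wiberg bond orders in the IAO basis, at B3LYP-D3(BJ)/def2-SVP.

I start with C5-C8, the bond on the changed atom. Set side by side, the two members are about the same in the mean share of their change in bond order that the two forming bonds have made and the share of its change in bond order that C5-C8 has made, all at the transition state.

I move to O3-C4, at the other alkene carbon. How far has it come in each member? The share of its change in bond order that O3-C4 has made at the transition state of the 3-pyridyl member, 34%, is larger than that at the transition state of the hydroxymethyl member, 28%.

Inside the 3-pyridyl member I compare its two new bonds. C5-C8 and O3-C4 are about equally far along at the transition state of the 3-pyridyl member.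

How evenly do the two bonds change in each member? The synchronicity at the transition state of the hydroxymethyl member, 0.85, is smaller than that at the transition state of the 3-pyridyl member, 0.94.

And where on the path do these saddle points stand? The transition state is early in both members.

Where does each reaction end, at its ring product? The reaction energy in electronic energy between the separate, relaxed molecules of the two sides at ωB97M-V/def2-TZVP//B3LYP-D3(BJ)/def2-SVP in the gas phase for the hydroxymethyl member, -39.5 kcal/mol, and that for the 3-pyridyl member, -38.6 kcal/mol, are about the same.

One barrier comparison remains. The barrier in electronic energy above the separated molecules at B3LYP-D3(BJ)/def2-SVP in the gas phase for the hydroxymethyl member, 8.5 kcal/mol, and that for the 3-pyridyl member, 9.3 kcal/mol, are about the same.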